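We start at the board with what the forecaster could see: `[H]/[N:3]=[NH+:8]\[N-:9]C.[H]/N=[CH:7]\[NH:1]C>>[H]/N=[CH:7]\[NH:3][NH:8][N:9](C)[NH:1]C`. Partner A is `[H]/[N:3]=[NH+:8]\[N-:9]C`, which bears N3, N8 and N9, and partner B is `[H]/N=[CH:7]\[NH:1]C`, which bears N1 and C7. In partner A, N3 is doubly bonded to N8, N8 bears the positive formal charge, and N9 bears the negative formal charge and a methyl group. In partner B, N1 carries a methyl group and is singly bonded to C7, and C7 is doubly bonded to the other nitrogen. Reading across the arrow, N9-N1 forms, N3-C7 forms and N1-C7 breaks. N8-N3 drops to a single bond. The three nitrogens of partner A end up between C7 and N1, and the product holds a chain of four nitrogens. The forecaster was handed these structures and these bonds, along with the level, the medium and the question. None of the calculation's numbers reached it: it had no energy, no length and no bond order to look at.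

Now let us follow its reasoning. The forecaster reasoned that N9 would be the nucleophilic end of a dipole and would have to bond to N1, another nucleophilic nitrogen. The forecaster argued that the step would also have to break a strong carbon-nitrogen bond. From those two burdens the forecaster inferred a figure for the barrier. The forecaster expected the product to lie above the partners, because a chain of four nitrogens would rest on weak nitrogen-nitrogen single bonds and, it mistakenly thought, both partners would give up their delocalization; in fact the product keeps the amidine delocalization of partner B, with N3 in place of N1. The forecaster concluded that the transition state should resemble the product and should be late. It expected N1-C7 to be long already at that point, and it expected N3-C7 to be fairly advanced.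

Now we turn to the calculation and walk along its path. At the saddle point the reacting atoms N3, N8, N9, N1 and C7 form a ring of five atoms. Along the path the bonds change in one stage.

How high does the top of the path stand? The level is M06-2X/def2-TZVP//B3LYP-D3(BJ)/def2-SVP in the gas phase and the energies are given in electronic energy, unless something else is named; a barrier is counted from the complex of the two partners. Keeping the structures of the saddle point and of the minima on both sides as B3LYP-D3(BJ)/def2-SVP gave them, the barrier in electronic energy above the complex of the two partners in the gas phase is 66.0 kcal/mol at B3LYP-D3(BJ)/def2-SVP, 63.9 kcal/mol at ωB97M-V/def2-TZVP and 64.2 kcal/mol at M06-2X/def2-TZVP. The blind forecast of 45.0 kcal/mol for the barrier in electronic energy above the complex of the two partners at M06-2X/def2-TZVP//B3LYP-D3(BJ)/def2-SVP in the gas phase was 19.2 kcal/mol too low. Once past the top, the balance of the step comes out as a reaction energy of 2.4 kcal/mol in electronic energy between the minima at the two ends of the path at M06-2X/def2-TZVP//B3LYP-D3(BJ)/def2-SVP in the gas phase. A glance at the frontier orbitals of the two partners goes on the board next: the gap from the HOMO of partner B to the LUMO of partner A at B3LYP-D3(BJ)/def2-SVP, 5.5 eV, is smaller than the gap from the HOMO of partner A to the LUMO of partner B at B3LYP-D3(BJ)/def2-SVP, 7.2 eV.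

Let us take the bonds at carbon one at a time, beginning with the one that arrives. The path ends with N3-C7 measuring 1.39 Å at the product end of the path, and the saddle point has N3-C7 measuring 1.72 Å at the transition state. The forecast of 1.85 Å for N3-C7 was 0.13 Å too long, which counts as a hit. The bond that leaves carbon starts from N1-C7 measuring 1.37 Å at the reactant end of the path and reaches N1-C7 measuring 1.57 Å at the transition state. The forecast of 1.95 Å for N1-C7 was 0.38 Å too long. Side by side on the board, N3-C7 at the transition state, 1.72 Å, is longer than N1-C7, 1.57 Å. The third bond, the one joining the two partners through nitrogen, stands with N9-N1 measuring 1.94 Å at the transition state, and the path ends with N9-N1 measuring 1.41 Å at the product end of the path.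

Lengths alone leave us asking how far each bond has come, and for that we need one more convention. Bond orders are Wiberg bond orders in the IAO basis and charges are IAO charges, at B3LYP-D3(BJ)/def2-SVP. We look at the two nitrogens that meet, and we write -0.34 e on N9 at the reactant end of the path beside -0.10 e on N9 at the transition state. For the other one we write -0.33 e on N1 at the reactant end of the path beside -0.23 e on N1 at the transition state. The saddle point carries N9-N1 with a bond order of 0.46, N3-C7 with a bond order of 0.65 and N1-C7 with a bond order of 0.81. Bond by bond, N3-C7 stands at 57% of its change in bond order; N9-N1 stands at 46% of its change in bond order; N1-C7 stands at 32% of its change in bond order. At the transition state, N1-C7 is less advanced than N3-C7. The three forming and breaking bonds have made 45% of their change in bond order on average at the transition state, with a synchronicity of 0.86 at the transition state. On the look of the saddle point, the blind forecast that the transition state would be late does not hold: the saddle point is central.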